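Put this step on the board and read it the way the forecaster did, from the structures alone: `C[C:8]#[C:2]N.C[CH2:4][CH2:3][NH2:5]>>[NH:5]=[CH2:3].C/[CH:8]=[C:2](\N)[CH2:4]C`. The forecaster thought at once of a group transfer, a carbon analogue of the ene reaction run in the retro sense. Partner A is `C[CH2:4][CH2:3][NH2:5]`, which bears C3, C4, N5 and H5, and partner B is `C[C:8]#[C:2]N`, which bears C2 and C8.

What can you read off the drawing? In partner A the chain runs from the methyl group through C4 and C3 to N5, and N5 carries H5. In partner B the triple bond joins C2 and C8, with the amino group on C2 and a methyl group on C8. Which bonds must go? N5-H5 and C3-C4 break, while H5-C8 and C4-C2 form. C3-N5 rises to a double bond, and C2-C8 drops to a double bond. The ring of the transition state has six atoms: H5, N5, C3, C4, C2 and C8. The small fragment left over is an imine, with C3 doubly bonded to N5.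

Now, what price would the forecaster put on this? The forecaster reasoned that breaking an unactivated carbon-carbon single bond in a neutral closed-shell array would be costly. It reasoned that the cyclic array of electrons would offset the loss of that sigma bond only in part. The forecaster concluded that the barrier would stand above that of a simple proton transfer. The forecaster expected C3-C4 to be stretched past its normal length at the transition state. It expected C4-C2 to be the longer of the two partial bonds, since the motion of the heavy atoms should trail the motion of the hydrogen. The forecaster judged from those two lengths that the transition state would be central.

How high is the barrier, then? Before any height, one convention: energies are given in electronic energy at ωB97M-V/def2-TZVP//B3LYP-D3(BJ)/def2-SVP in the gas phase, unless something else is named, and a barrier is counted from the complex of the two partners. In the calculation, on the geometries optimised at B3LYP-D3(BJ)/def2-SVP, the saddle point's and those of the minima on both sides, the barrier in electronic energy above the complex of the two partners in the gas phase comes to 85.4 kcal/mol at B3LYP-D3(BJ)/def2-SVP, 96.0 kcal/mol at M06-2X/def2-TZVP and 95.2 kcal/mol at ωB97M-V/def2-TZVP. The blind forecast of 50.0 kcal/mol for the barrier in electronic energy above the complex of the two partners at ωB97M-V/def2-TZVP//B3LYP-D3(BJ)/def2-SVP in the gas phase was 45.2 kcal/mol too low.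

Where does that energy go? Split the saddle point into its two distorted partners. The electronic distortion energy of partner B at B3LYP-D3(BJ)/def2-SVP in the gas phase, 26.1 kcal/mol, is smaller than that of partner A, 108.1 kcal/mol. Against these stands an electronic interaction energy of -55.4 kcal/mol between the two distorted partners at the transition state at B3LYP-D3(BJ)/def2-SVP in the gas phase.

What does the saddle point look like? The saddle point has a single imaginary frequency of 696i cm-1. Within that mode, N5-H5 makes up 49% of the stretching of the four forming and breaking bonds in the imaginary mode, and H5-C8 makes up 26% of the stretching of the four forming and breaking bonds in the imaginary mode. For the carbon skeleton, C3-C4 makes up 15% of the stretching of the four forming and breaking bonds in the imaginary mode, and C4-C2 makes up 10% of the stretching of the four forming and breaking bonds in the imaginary mode.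

Start with the carbon-carbon bond that breaks. The optimised structures give a C3-C4 distance of 1.54 Å at the reactant end of the path and a C3-C4 distance of 2.17 Å at the transition state. The forecast of 2.05 Å for C3-C4 was 0.12 Å too short, which counts as a hit.

Turn to the carbon-carbon bond that forms. Here the path has a C4-C2 distance of 1.51 Å at the product end of the path and a C4-C2 distance of 2.51 Å at the transition state. The forecast of 2.20 Å for C4-C2 was 0.31 Å too short.

And the hydrogen, what is it doing between N5 and C8? At the saddle point you find an N5-H5 distance of 1.51 Å and an H5-C8 distance of 1.21 Å.

Lengths are one measure, and bond orders are another: the bond orders are of Wiberg's kind, in the IAO basis and the charges are IAO charges, at B3LYP-D3(BJ)/def2-SVP. The two bonds at H5 carry N5-H5 with a bond order of 0.27 at the transition state and H5-C8 with a bond order of 0.63. The carbon-carbon pair carries C3-C4 with a bond order of 0.46 and C4-C2 with a bond order of 0.28. The two bonds that keep their atoms show C3-N5 with a bond order of 1.53 and C2-C8 with a bond order of 2.07.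

How far has each bond come, measured against its start and its end? N5-H5 has made 70% of its change in bond order, and H5-C8 has made 66% of its change in bond order. C3-C4 has made 54% of its change in bond order, and C4-C2 has made 28% of its change in bond order. At the transition state, C4-C2 is less advanced than C3-C4. The four forming and breaking bonds have made 55% of their change in bond order on average at the transition state. And the overall look of the saddle point? The blind forecast that the transition state would be central holds: the saddle point is central.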